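Where does the hydroxyl proton sit at the transition state, and how much of a bond joins the acyl carbon to the alcohol oxygen there?

The step as drawn: `CC1(C)Oc2ccc(C#N)cc2[C@H](N(Cc2ncco2)c2ccccc2)[C@H]1[OH:9].CC(C)[C:7](=O)[n+:8]1ccc(N2CCCC2)cc1.CC(C)C(=O)[O-:1]>>CC(C)[C:7](=O)[O:9][C@@H]1[C@@H](N(Cc2ncco2)c2ccccc2)c2cc(C#N)ccc2OC1(C)C.CC(C)C(=O)[OH:1].c1c[n:8]ccc1N1CCCC1`

In kind, the step is an acyl transfer from an acyl pyridinium ion to an alcohol, with a carboxylate taking the proton.

Read the left side. The substrate has a six-membered ring with one ring oxygen, fused to a benzene ring that carries a cyano group. On one of its saturated ring carbons stands the hydroxyl group, O9 and H9. The neighbours of that carbon are a ring carbon with two methyl groups and a ring carbon bearing a nitrogen, and this nitrogen carries a phenyl group and a methylene linked to an oxazole ring. The second partner is a cation: C7 holds a carbonyl oxygen and an isopropyl group and is bonded to N8, the positively charged nitrogen of a pyridine ring with a pyrrolidine ring on the carbon opposite N8. The third partner, the isobutyrate, holds the negative charge on its carboxylate, and O1 is one of its two oxygens.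

Comparing the two sides gives the work to do. O9-C7 forms and C7-N8 breaks, which moves the isobutyryl group from N8 to O9. O9-H9 breaks and H9-O1 forms, which moves the proton onto the isobutyrate. On the right stand the ester, isobutyric acid and the neutral pyrrolidinopyridine.

Is the hydrogen closer to O9 or to O1 at the saddle point? And how far has C7 moved away from N8 while O9 comes in?

The hydroxyl group of the reactants has O9-H9 measuring 1.01 Å in the path's first minimum. The transition state shows an O9-H9 separation of 1.37 Å at the saddle point and an H9-O1 distance of 1.09 Å at the saddle, and the acid among the products has an H9-O1 length of 0.98 Å at the end of the path. At the acyl carbon the reactants have a C7-N8 separation of 1.47 Å at the reactant end, and the calculated saddle point has C7-N8 of length 1.50 Å at the transition state with O9-C7 at 2.12 Å at the saddle. The ester among the products has O9-C7 measuring 1.37 Å at the end of the path.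

How much bonding do these distances stand for? Here GFN2-xTB gave the Wiberg bond orders. Around the proton, the optimised transition state has an H9-O1 bond order of 0.60 at the saddle point and an O9-H9 bond order of 0.23. Around C7 the same structure has an O9-C7 bond order of 0.24 and a C7-N8 bond order of 0.86.

What does this arrangement cost? To put a figure on it: gas-phase electronic energy is meant, measured from the minimum at the start of the path; at the start of the path the molecules lie together as one complex. The origin of both energies and geometries is OrbMol v2, a neural network potential. The potential was built to copy ωB97M-V/def2-TZVPD. The electronic energies were corrected by a small network taught on similar steps at the potential's target DFT level. This step has a barrier that comes to 7.0 kcal/mol. And where does the step come to rest? For the whole step the computation returns a reaction energy of -15.7 kcal/mol, from start to end of the path, the products lying together as one complex. One conformer and arrangement of the partners was followed, and a lower one may exist. Zero-point energy is left out of the electronic energies, and a hydrogen moves in this step. The path ends with the pyridine off the carbon, and a shallow adduct in between cannot be ruled out at the reference level.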